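`CCC[C@H:2]1[CH2:9][O:8][C:6]1=O`

Groups around the ring. C2 carries a straight propyl chain and one hydrogen and has a stereo mark as drawn. C9, its neighbour, is a plain methylene with two hydrogens and no carbon substituent outside the ring. C6 is a carbonyl carbon, with an exocyclic oxygen that has no label, and O8 is the ring oxygen, bonded to C6 and to C9. The reaction as drawn: `CCC[C@H:2]1[CH2:9][O:8][C:6]1=O>>CCC[CH:2]=[CH2:9].O=[C:6]=[O:8]`. As drawn, from left to right, this step is a loss of carbon dioxide from a beta-lactone ([2+2] cycloreversion to an alkene).

The reactant has one ring of four members, running C2, C9, O8, C6 and back to C2. Read it as a cyclic ester: C6 and O8 are the acyl carbon and the ester oxygen, C9 is the carbon on the alkyl side of that oxygen, and C2 is the carbon alpha to the carbonyl. That puts the propyl chain on the alpha carbon and leaves C9, the beta position, with no substituent of its own. Two ring bonds break, C2-C6 and C9-O8: one carbon-carbon, one carbon-oxygen, on opposite edges of the ring. The other two ring bonds, C2-C9 and O8-C6, each rise to a double bond. Every bond that changes lies in the ring; the propyl chain and the exocyclic carbon-oxygen double bond at C6 are drawn the same on both sides. The one molecule gives two. In the alkene, C2 bears the propyl chain and one hydrogen, with no stereo mark left, and C9 bears two hydrogens, a terminal double bond. C6 ends up bearing two doubly bonded oxygens, O8 and the unlabelled one, in carbon dioxide.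

Gas phase, electronic energies, barriers from the reactant at its lowest located minimum; the geometries come from B3LYP-D3(BJ)/def2-SVP. The barrier of this step: 40.7 kcal/mol at B3LYP-D3(BJ)/def2-SVP; 37.7 kcal/mol at B3LYP-D3(BJ)/def2-TZVP; the move, -3.0 kcal/mol. Of its class 166 steps are computed alike: for them that move has a median of -3.1 kcal/mol, and eight of ten lie between -3.9 kcal/mol and -2.3 kcal/mol: this step lies inside that span. In eight of ten or more of these steps the class's median, added to the barrier at B3LYP-D3(BJ)/def2-SVP, gave the barrier at B3LYP-D3(BJ)/def2-TZVP to within 0.8 kcal/mol: on a next step of the class computed alike allow for that much. This step's own sum, 37.6 kcal/mol, misses its barrier at B3LYP-D3(BJ)/def2-TZVP by 0.1 kcal/mol: within the allowance.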